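Start with me at the reactant end, where you have two separate molecules and every bond is still as drawn. One is `[CH:1]#[N+:7][CH2-:5]`, a chain of three heavy atoms: C1 carries one hydrogen, N7 in the middle bears the formal positive charge, and C5 is a methylene end with the formal negative charge. The other is `C[C:3]([N+](=O)[O-])=[CH2:9]`, an alkene in which C3 holds both a methyl group and a nitro group, while C9 is a plain methylene end.

What has to happen to reach `C[C@:3]1([N+](=O)[O-])[CH2:5][N:7]=[CH:1][CH2:9]1`? Read the ring round: C3, C5, N7, C1, C9 and back to C3, five atoms. C1-C9 forms and C5-C3 forms. C9-C3 drops to a single bond. Between N7 and C1 the product is drawn with a double bond.

That leaves you with three questions. Where on the path does the transition state lie? How high is it? And do the two new carbon-carbon bonds close in step, or does one of them go ahead of the other?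

Two conventions, then we walk. For everything energetic, energies are given in electronic energy at B3LYP-D3(BJ)/def2-SVP in the gas phase, unless something else is named, and a barrier is counted from the complex of the two partners. For everything electronic, the bond orders are of Wiberg's kind, in the IAO basis and the charges are IAO charges.

Now move along the path and stop close to the top. What do you look at there? The two gaps between the molecules, from C1 to C9 and from C5 to C3, and the energy that goes with them. In the calculation, at 26% of the stretch of the path in which the bonds change the electronic energy at B3LYP-D3(BJ)/def2-SVP in the gas phase is 3.7 kcal/mol above the complex of the two partners, with C1-C9 at 2.24 Å (bond order 0.32), C5-C3 at 2.75 Å (0.14). As for the location of the saddle point itself, the transition state lies at 24% of the stretch of the path in which the bonds change.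

How high is that, stated as a barrier? The path's own level gives a barrier of 3.7 kcal/mol in electronic energy above the complex of the two partners at B3LYP-D3(BJ)/def2-SVP in the gas phase. A single-point energy on the same geometry yields a barrier of 5.8 kcal/mol in electronic energy above the complex of the two partners at ωB97M-V/def2-TZVP//B3LYP-D3(BJ)/def2-SVP in the gas phase.

From here keep your eye on the same two contacts and go on to the product end of the stretch. Ask yourself what each distance has become, and where the energy stands once the ring atoms are joined. The computed path shows that at 100% of the stretch of the path in which the bonds change the electronic energy at B3LYP-D3(BJ)/def2-SVP in the gas phase is 56.0 kcal/mol below the complex of the two partners, with C1-C9 at 1.52 Å (bond order 1.00), C5-C3 at 1.76 Å (0.86).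

One question is still open: the sequence of the two new bonds. On that, along the path C5-C3 lags behind C1-C9.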